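`[Pd+:3]<-1<-2([c:4]3cc(c4[nH]cnc4c3[N+]([O-])=O)C(=O)N[C@H]3C4CCN(CC4)C3)(<-[CH:6](=[CH2:1]2)C#N)<-[P:2](C(C)C)(CC[P:5]1(C(C)C)C(C)C)C(C)C`

The organic partner is an aryl group, a benzimidazole ring system carrying a nitro group and a quinuclidine amide, held on Pd3 through C4. Also on the metal sits acrylonitrile, through C6 and C1, with the nitrile on C6. Here is the step: `[Pd+:3]<-1<-2([c:4]3cc(c4[nH]cnc4c3[N+]([O-])=O)C(=O)N[C@H]3C4CCN(CC4)C3)(<-[CH:6](=[CH2:1]2)C#N)<-[P:2](C(C)C)(CC[P:5]1(C(C)C)C(C)C)C(C)C>>[Pd+:3]<-1<-2(<-[P:2](CC[P:5]2(C(C)C)C(C)C)(C(C)C)C(C)C)[C@@H:6](C#N)[CH2:1][c:4]21cc(C(N[C@H]1C3CCN(CC3)C1)=O)c1[nH]cnc1c2[N+](=O)[O-]`.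

What happens here is the shift of an aryl carbon from cationic palladium to a bound alkene. Arrows in the drawing mark ligand atoms that lend electrons to the metal, and arrows from neighbouring carbons stand together for one side-on hold. The source of coordinates and energies is the neural network potential OrbMol v2. The ligands of Pd3 at the start include bis(diisopropylphosphino)ethane. The system holds one positive charge overall, with no counterion. In the drawing C4-C1 forms while Pd3-C1 breaks and Pd3-C4 loosens. The nitro group sits on a ring carbon bonded to C4, and the amide nitrogen links the benzimidazole to the quinuclidine cage, far from the metal in the bond count. In the end drawing C1 is a methylene bonded to both C4 and C6, while C6 keeps its nitrile and its hydrogen and sits on Pd3.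

Which groups lie opposite each other on Pd3, and does that pairing change? On Pd3, C4 lies opposite P2 at the start and C6 opposite P5 at the end, and no rearranged form was examined. Does the alkene have to turn before the aryl carbon can reach it? At the start the alkene already lies near the plane of the other ligands, and the cost of turning it from an upright form is not counted. Does C4 leave the metal once C1 is attached? At the end C4 still fills a site on Pd3, and the drawing gives this looser hold as an arrow.

How far along is the new bond at the top? At the top C4-C1 reads 2.01 Å; it is 2.74 Å at the outset and 1.53 Å at the finish. What is the metal holding meanwhile? Pd3-C4 moves from 2.06 Å at the outset to 2.16 Å at the top. At the outset Pd3-C1 is 2.38 Å, at the top 2.37 Å, at the finish 2.69 Å. At the top Pd3-C6 is 2.14 Å, at the finish 2.08 Å. And the old alkene link? C6-C1 runs from 1.36 Å at the outset to 1.43 Å at the top and to 1.53 Å at the finish. What about the phosphorus pair? Pd3-P2 passes from 2.37 Å at the outset to 2.30 Å at the top and to 2.25 Å at the finish. Pd3-P5 runs from 2.29 Å at the outset to 2.32 Å at the top and to 2.37 Å at the finish.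

OrbMol v2 was fitted to ωB97M-V/def2-TZVPD; a small network taught at that level on like steps corrected its electronic energies. On to the energies. Barriers are counted from the starting form, as gas-phase electronic energy. The step has to clear an 11.2 kcal/mol barrier. The path started from one initial conformer. The second minimum sits 14.5 kcal/mol below the first. Just this one step of the cycle was computed.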